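Look at the drawing, and look at what sits on the reacting atoms: `O=[C:8]1[CH2:4][CH:9]=[CH:2][C@@H:3](C(F)(F)F)[O:6]1>>O=[C:8]=[O:6].FC(F)(F)/[CH:3]=[CH:2]\[CH:9]=[CH2:4]`. As drawn, from left to right, this step is a retro-hetero-Diels-Alder loss of carbon dioxide from a 3,6-dihydro-2-pyranone to a diene. What do you have on the left? One molecule, a six-membered ring whose atoms run C8, C4, C9, C2, C3, O6 and back to C8. C8 is a carbonyl carbon: it bears an oxygen outside the ring, and with O6 it forms the ester group of the ring. Next to it stands C4, a methylene group with two hydrogens. C9 and C2 carry one hydrogen each and share the carbon-carbon double bond of the ring. C3 bears one hydrogen and the trifluoromethyl group, it is the stereocentre of the ring, and it is bonded to O6. The trifluoromethyl group therefore sits on a reacting atom, directly next to the oxygen of the ester group.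

Which bonds change? Take the two ring bonds on either side of the ester group: C4-C8 breaks, and C3-O6 breaks. That takes C8 and O6 out of the ring as one unit, with the outer oxygen still on C8. And the four ring carbons left over? C4-C9 rises to a double bond, C2-C3 rises to a double bond, and C9-C2 drops to a single bond. In the unit that leaves, O6-C8 rises to a double bond. On the right you now have carbon dioxide, with C8 bearing both oxygens through double bonds, and an open chain with two carbon-carbon double bonds, where C4 is a methylene end and C3 bears the trifluoromethyl group and one hydrogen.

Counted from the reactant at its lowest located minimum; in this class one molecule passes through the saddle point; all at B3LYP-D3(BJ)/def2-SVP in the gas phase, the geometries and harmonic frequencies too. The energy that vibrations keep at absolute zero, the zero-point energy, differs between starting point and saddle point: that difference is added. This reaction's barrier: 49.4 kcal/mol in electronic energy, 46.9 kcal/mol with zero-point energy; the correction is -2.5 kcal/mol. Four in five of 491 counted reactions of the class show a correction from -2.8 kcal/mol to -2.1 kcal/mol, median -2.5 kcal/mol. A margin of 0.4 kcal/mol around the electronic barrier less 2.5 kcal/mol took in at least four in five of these reactions: keep it for a further reaction. 49.4 kcal/mol less 2.5 kcal/mol leaves 46.9 kcal/mol; computed: 46.9 kcal/mol; the gap, 0.0 kcal/mol, lies inside the margin. This step's electronic barrier is better taken from ωB97M-V/def2-TZVP, which on the same geometries gives 57.4 kcal/mol.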